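In `CO[C:7]1(OC)[O:5][O:2][O:8][CH2:6]1>>[O+:8]([O-:2])=[CH2:6].CO[C:7](OC)=[O:5]`, which bonds have to be made and which broken? C6-C7 and O2-O5 must break, and the list of links to make is empty. The step drawn here, read from left to right, is a cycloreversion of a primary ozonide to a carbonyl oxide and a carbonyl compound. Start with the reactant: what does the ring hold? The primary ozonide `CO[C:7]1(OC)[CH2:6][O:8][O:2][O:5]1` is a five-membered ring, C7, O5, O2, O8 and C6 in turn, with three oxygens in a row. What sits on the carbons? C7 carries two methoxy groups and C6 two hydrogens. Cut the ring at those two bonds and you have two molecules. In the carbonyl oxide `[CH2:6]=[O+:8][O-:2]`, C6-O8 rises to a double bond, O8 bears a formal positive charge and O2 a formal negative one. In the carbonyl compound `CO[C:7](=[O:5])OC`, O5-C7 rises to a double bond. Both barriers are electronic energies in the gas phase, counted from the reactant at its lowest located minimum, on geometries from B3LYP-D3(BJ)/def2-SVP. At B3LYP/def2-SVP this step's barrier is 15.0 kcal/mol, at B3LYP-D3(BJ)/def2-SVP 14.5 kcal/mol: a move by -0.5 kcal/mol. Among the 31 steps of its class computed alike the median move is -0.3 kcal/mol; between -0.8 kcal/mol and +0.1 kcal/mol lie eight of ten: this step lies inside that span. The class's median move is small, -0.3 kcal/mol, so it is the allowance that counts; for a next step of this class computed alike, add the class's median to its barrier at B3LYP/def2-SVP and allow 0.5 kcal/mol either way for the barrier at B3LYP-D3(BJ)/def2-SVP: in the class itself that held for eight of ten or more of the steps. With nothing added this step's barriers at B3LYP/def2-SVP and at B3LYP-D3(BJ)/def2-SVP lie 0.5 kcal/mol apart; the class's median added gives a sum of 14.7 kcal/mol, 0.2 kcal/mol away: within the allowance. This step belongs to the 31 steps counted.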